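For the step `C[C@H:1]1[CH:6]=[C:8](c2ccccc2)[CH2:3][S:2]1(=O)=O>>C/[CH:1]=[CH:6]/[C:8](c1ccccc1)=[CH2:3].O=[S:2]=O`, which bonds change between the labelled atoms, and what correction does its barrier take, here and on a further reaction of the same class?

A methyl group and one hydrogen sit on C1, a phenyl group sits on C8, and S2 carries two oxygens, each drawn with a double bond. The reactant `C[C@H:1]1[CH:6]=[C:8](c2ccccc2)[CH2:3][S:2]1(=O)=O` is a five-membered ring of C1, C6, C8, C3 and S2. The step drawn here, read from left to right, is a cheletropic loss of sulfur dioxide from a 3-sulfolene to a diene.

Of the two carbons bonded to S2, C1 bears the methyl group and is the one stereocentre drawn, and C3 is a methylene. C6 bears one hydrogen and is bonded to C1. The ring double bond is C6-C8, and the phenyl-bearing C8 is bonded to C3.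

Two bonds break: C1-S2 and C3-S2. S2 then has no bond to carbon and stands with its two oxygens in `O=S=O`. The three other changes are changes of order among the four carbons: C1-C6 rises to a double bond, C8-C3 rises to a double bond, and C6-C8 drops to a single bond.

The diene `[CH2:3]=[C:8](/[CH:6]=[CH:1]/C)c1ccccc1` is an open chain of C1, C6, C8 and C3 with its two double bonds joined through C6-C8. C3 is now a methylene end, C8 keeps the phenyl group, and C1 bears the methyl group and one hydrogen, with the methyl group and C8 drawn trans across C1-C6. The stereocentre at C1 is gone.

B3LYP-D3(BJ)/def2-SVP for energies, geometries and harmonic frequencies alike, an ideal gas at 298.15 K and 1 atm; in this class one molecule passes through the saddle point, and barriers count from the reactant at its lowest located minimum. A Gibbs free energy of activation adds to the electronic barrier the changes in zero-point energy, thermal enthalpy and, times minus the temperature, entropy. The barrier goes from 19.7 kcal/mol in electronic energy to 16.7 kcal/mol in free energy: by -3.0 kcal/mol. The entropy term alone comes to -1.3 kcal/mol: a single molecule keeps its translation and nearly all its rotation on the way to the saddle point. In the 488 reactions counted for this class the median correction is -2.6 kcal/mol, four in five from -3.3 kcal/mol to -1.8 kcal/mol; here it lies inside that range. What to try on a further reaction of the class: take off 2.6 kcal/mol, allow a margin of 0.8 kcal/mol; at least four cases in five stayed inside that. Here: 17.1 kcal/mol with the median correction, 16.7 kcal/mol by the calculation: 0.4 kcal/mol apart, inside the margin.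

How often such an estimate holds was counted on some computed cases of the class; for further cases it may hold less often.

On the same geometries the more reliable ωB97M-V/def2-TZVP gives this step an electronic barrier of 32.5 kcal/mol.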